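`CCOC(=O)[C:6]#[N+:7][S-:8].Fc1cc(F)cc([C:4]#[N:9])c1`

C6-N9 and S8-C4 are the two bonds that have to be made in `CCOC(=O)[C:6]#[N+:7][S-:8].Fc1cc(F)cc([C:4]#[N:9])c1>>CCOC(=O)[c:6]1[n:7][s:8][c:4](-c2cc(F)cc(F)c2)[n:9]1`. The step drawn here, read from left to right, is a 1,3-dipolar cycloaddition of a nitrile sulfide to a cyano group. The first reactant has a chain of three reacting atoms: C6 is triple-bonded to N7, and S8 is attached to N7. N7 bears a formal positive charge and S8 a formal negative one. C6 has a single substituent, an ethyl ester group, attached through its carbonyl carbon. The second reactant is a benzene ring with a cyano group, in which C4 is triple-bonded to N9 and C4 is the atom attached to the ring. Two fluorine atoms stand on that ring, each meta to the cyano group. The product is a five-membered ring with no formal charge, made of two carbons, two nitrogens and one sulfur, in the order C6, N7, S8, C4, N9. C6-N9 joins the carbon end of the first reactant to the nitrogen of the cyano group, and S8-C4 joins the sulfur end to the cyano carbon. No bond is drawn as breaking. C6-N7 and N9-C4, triple in the reactants, are drawn in the product as bonds of the new ring. C6 bears the ethyl ester group and C4 bears the difluorophenyl ring, with N9 between these two ring carbons. The comparison is of electronic energies in the gas phase; one set of geometries, optimised at B3LYP-D3(BJ)/def2-SVP, serves both levels; reaction energies are differences between the separate, relaxed molecules of the two sides. From M06-2X/def2-TZVP to ωB97M-V/def2-TZVP this step's reaction energy goes from -57.1 kcal/mol to -62.0 kcal/mol; that is a shift of -4.9 kcal/mol. In this class, with 68 steps counted, the shift has its median at -5.0 kcal/mol; -5.7 kcal/mol to -4.2 kcal/mol holds eight of ten; this step is not among those counted; it lies inside that span. For a further step in this class, the estimate of the reaction energy at ωB97M-V/def2-TZVP is the value at M06-2X/def2-TZVP less 5.0 kcal/mol, give or take 0.8 kcal/mol, that span's farthest reach from its median; the margin is on the shift between the two levels alone, not on how accurate either level is. Worked on this step, -57.1 kcal/mol less 5.0 kcal/mol makes -62.1 kcal/mol, where ωB97M-V/def2-TZVP gives -62.0 kcal/mol, 0.1 kcal/mol away, inside the margin; taken over unchanged, the value at M06-2X/def2-TZVP would lie 4.9 kcal/mol from the one at ωB97M-V/def2-TZVP.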